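`CCCS(=O)(=O)[N:3]=[S@:6](C)[CH2:5][CH:7]=[CH2:9]`

In the reactant, sulfur S6 carries a methyl group, an allyl chain attached through C5, and a double bond to nitrogen N3. N3 in turn bears the propylsulfonyl group, and at the far end of the allyl chain C7 is joined to the terminal carbon C9 by a double bond. The step as drawn is `CCCS(=O)(=O)[N:3]=[S@:6](C)[CH2:5][CH:7]=[CH2:9]>>CCCS(=O)(=O)[N:3]([CH2:9][CH:7]=[CH2:5])[S:6]C`. On the right-hand side the methyl group still stands on S6 and the propylsulfonyl group still stands on N3, while the allyl chain now hangs from N3 through C9. Reading the two sides against each other, C9-N3 forms and C5-S6 breaks, C9-C7 and N3-S6 each drop to a single bond and C7-C5 rises to a double bond.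

The step drawn here, read from left to right, is a [2,3] rearrangement of an allyl sulfilimine to an N-allyl sulfenamide.

The forecaster reasoned that the sulfonyl group on N3 would polarize the sulfur-nitrogen bond and would weaken C5-S6. It reasoned that the same group would make the nitrogen a weak nucleophile toward C9. The forecaster expected a clearly exothermic step and an early transition state. The forecaster expected the breaking of C5-S6 to run ahead of the forming of C9-N3. The forecaster pictured both changes in a single passage with no intermediate. The forecaster reasoned that the barrier should lie below that of the analogous all-carbon shift because the carbon-sulfur bond to be broken would be weak.

The discussion now follows the computed path from the reactant end onward, and two conventions apply to it. The setting, unless another is named: electronic energy, B3LYP-D3(BJ)/def2-SVP, the gas phase, with a barrier measured from the minimum at the reactant end of the path. By bond order is meant the Wiberg bond order in the IAO basis.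

How many stages does the path have? The blind forecast that the path would run in one stage holds: the path has a single stage.

Where does the transition state lie? The transition state lies at 43% of the stretch of the path in which the bonds change. The blind forecast that the transition state would be early does not hold: judged by how far the bond changes have come at the transition state, 41% on average (under 40% early, over 60% late), the transition state is central; the per cent of the stretch says where it lies on the way, which is another measure.

How high is that saddle point? The calculation gives a barrier of 19.2 kcal/mol at ωB97M-V/def2-TZVP//B3LYP-D3(BJ)/def2-SVP in the gas phase, in electronic energy, above the minimum at the reactant end of the path. Beside it stands a barrier of 9.5 kcal/mol at B3LYP-D3(BJ)/def2-SVP in the gas phase, in electronic energy, above the minimum at the reactant end of the path. The blind forecast of 18.0 kcal/mol for the barrier in electronic energy above the minimum at the reactant end of the path at B3LYP-D3(BJ)/def2-SVP in the gas phase was 8.5 kcal/mol too high.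

Which changes first, C5-S6 or C9-N3? The blind forecast that C5-S6 would change before C9-N3 along the path holds: along the path C5-S6 changes before C9-N3. In numbers, C5-S6 has made half of its change by 41% of the stretch of the path in which the bonds change, and C9-N3 has made half of its change by 61% of that stretch.

Turning to the atoms C9 and N3 on one side and C5 and S6 on the other, 50% into the stretch of the path in which the bonds change, the electronic energy at B3LYP-D3(BJ)/def2-SVP in the gas phase stands at 9.2 kcal/mol above the minimum at the reactant end of the path; C9-N3 is 2.24 Å long (bond order 0.36), C5-S6 is 2.46 Å long (0.32). Then, for the same pair of bonds, 100% into that stretch the energy stands at -8.6 kcal/mol; C9-N3 is 1.55 Å long (bond order 0.91), C5-S6 is 2.86 Å long (0.03).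

At 100% of that stretch the path is not yet at its end: the energy there lies 14.0 kcal/mol above the minimum at the product end of the path. The step as a whole comes out with a reaction energy of -22.6 kcal/mol at B3LYP-D3(BJ)/def2-SVP in the gas phase, in electronic energy, between the minima at the two ends of the path. A basis as small as def2-SVP describes oxidised sulfur poorly. B3LYP-D3(BJ)/def2-SVP puts this step's reaction energy too low: on the same geometries ωB97M-V/def2-TZVP gives -15.0 kcal/mol.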